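A four-centre swap of sigma bonds: that is what the forecaster thought on seeing the structures. I start from the same drawing, `N[O:7][C:9](=O)/C=[CH:6]\[C:8](N)=O`. The aminooxy oxygen O7 sits on the ester carbonyl carbon C9. The amide carbon C8 sits on the alkene carbon C6. The products are `N[O:7][C:8](N)=O` and `O=[c:9]1c[cH:6]1`. I read off the changes. C8-O7 forms. C9-C6 forms, and that closes a three-membered ring. C8-C6 breaks. C9-O7 breaks. The reacting atoms make a ring of four atoms at the transition state.

Now the forecast, step by step. The forecaster reasoned that two sigma bonds would break and two would form in one motion. It reasoned that such an exchange through four centres should be orbitally disfavoured. It thought the building of the small ring would add to the cost, and that the lost conjugation of both carbonyl groups with the double bond would add again, but it was mistaken to count both: the C9 carbonyl is still conjugated with that bond in the product. In the forecaster's view the amino groups and carbonyl oxygens could steady partial charges only slightly. The forecaster concluded that the barrier should be very high.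

On geometry, the forecaster argued that the saddle point should look like the products. It pictured the new ring and the new carbon-oxygen bond as largely made by then. The breaking bonds were therefore expected to be long already. The forecaster judged that the carbon-carbon bond should be stretched a good way, and that the weaker ester carbon-oxygen bond should be stretched to a like or slightly smaller distance.

I turn to the computed path. I take the breaking bonds one at a time. The carbon-carbon bond starts from a C8-C6 distance of 1.51 Å at the reactant end of the path. At the saddle point the optimised structure has a C8-C6 distance of 2.25 Å at the transition state. On that length: the forecast of 2.10 Å for C8-C6 is 0.15 Å shorter than the calculated value and counts as a hit.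

Next the ester bond. It starts from a C9-O7 distance of 1.35 Å at the reactant end of the path. The saddle point shows a C9-O7 distance of 2.00 Å at the transition state. The forecast of 2.02 Å for C9-O7 is 0.02 Å longer than the calculated value and counts as a hit.

The forming bonds come next, with a C8-O7 distance of 1.48 Å and a C9-C6 distance of 2.42 Å.

What moves in the mode? The saddle point has a single imaginary frequency of 366i cm-1. Within it, C8-C6 makes up 70% of the stretching of the four forming and breaking bonds in the imaginary mode, and C9-O7 makes up 20% of the stretching of the four forming and breaking bonds in the imaginary mode.

Now I need the energy, and a convention to go with it: unless something else is named, an energy here is an electronic energy at M06-2X/def2-TZVP on geometries from B3LYP-D3(BJ)/def2-SVP in the gas phase, and a barrier is counted from the minimum at the reactant end of the path. The climb comes out as a barrier in electronic energy above the minimum at the reactant end of the path at M06-2X/def2-TZVP//B3LYP-D3(BJ)/def2-SVP in the gas phase that comes to 83.9 kcal/mol. For the height, the blind forecast of 76.0 kcal/mol for the barrier in electronic energy above the minimum at the reactant end of the path at M06-2X/def2-TZVP//B3LYP-D3(BJ)/def2-SVP in the gas phase lies 7.9 kcal/mol under the calculated value.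

How far have the bonds come? A word on the terms: bond orders are Wiberg bond orders in the IAO basis and charges are IAO charges, at B3LYP-D3(BJ)/def2-SVP. I go through the four. C8-O7 stands at 74% of its change in bond order at the transition state. C8-C6 stands at 72% of its change in bond order. C9-O7 stands at 74% of its change in bond order. C9-C6 stands at 8% of its change in bond order. So the new ring is much less far along than the forecaster pictured. On average the four forming and breaking bonds stand at 57% of their change in bond order. As to where the saddle point lies on the path, the blind forecast that the transition state would be late does not hold: the saddle point is central.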